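Study notes, for later me, on one step: `C[CH:7]=[N+:4]=[N-:3].C[C:5](CO)=[CH2:2]>>C[C@@H:7]1[N:4]=[N:3][CH2:2][C@:5]1(C)CO`.

On seeing the structures, the forecaster thought that C7 would be the electron-rich end of the diazo unit and would carry its largest frontier orbital coefficient.

As drawn, from left to right, this step is a 1,3-dipolar cycloaddition of a diazo compound to an alkene.

Partner A is `C[CH:7]=[N+:4]=[N-:3]`, which bears N3, N4 and C7, and partner B is `[CH2:2]=[C:5](C)CO`, which bears C2 and C5.

Reading the drawing first. In partner A, C7 carries a methyl group and one hydrogen and is double-bonded to N4. N4 bears a formal plus charge, and N3 at the end bears a formal minus charge. In partner B, C5 carries a methyl group and a hydroxymethyl group, and C2 is the methylene end of the double bond. Two bonds form, C7-C5 and N3-C2. C5-C2 drops to a single bond, and so does C7-N4. The product is a five-membered ring with a double bond between N4 and N3, and C7 and C5 are neighbours in it.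

Back to the forecaster. On the side of partner B, the forecaster reasoned that the two groups on C5 would push the larger lobe of the acceptor orbital onto C5. That match should favour a tight C7-C5 contact. The forecaster expected an offset to that match, since C5 would become a quaternary centre with the methyl on C7 right next to it. C7-C5 should therefore close less tightly than it would with an unsubstituted alkene. Even so, the forecaster expected C7-C5 to be the shorter of the two forming bonds at the transition state. The forecaster guessed one length for each bond, with both still long.

The forecaster reasoned that an unactivated alkene would offer no strong polarization. The barrier should then be that of a generic case of this class, with added cost at the forming C7-C5 bond and a free-energy price for joining two molecules. It guessed a single value for that barrier. The forecaster expected the step to release energy on forming two sigma bonds and a cyclic azo compound. The transition state should therefore resemble the separated reactants more than the product, and the forecaster concluded that it would be early.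

Now the calculation, one item at a time. Energies first, and the convention for them: energies are given in free energy (harmonic, 1 M) at M06-2X/def2-TZVP//B3LYP-D3(BJ)/def2-SVP in the gas phase and a barrier is counted from the separated molecules, unless something else is named.

What does the whole step deliver? The calculation attaches a -18.0 kcal/mol reaction energy at M06-2X/def2-TZVP//B3LYP-D3(BJ)/def2-SVP in the gas phase, in free energy (harmonic, 1 M), between the separate, relaxed molecules of the two sides to the step as a whole.

How high is the path on the way there? The climb comes out as a barrier of 31.0 kcal/mol at M06-2X/def2-TZVP//B3LYP-D3(BJ)/def2-SVP in the gas phase, in free energy (harmonic, 1 M), above the separated molecules. The blind forecast of 27.0 kcal/mol for the barrier in free energy (harmonic, 1 M) above the separated molecules at M06-2X/def2-TZVP//B3LYP-D3(BJ)/def2-SVP in the gas phase turned out 4.0 kcal/mol too low.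

How long are the forming bonds at the saddle point? The optimised structure has C7-C5 measuring 2.27 Å at the transition state. The forecast of 2.25 Å for C7-C5 turned out 0.02 Å too short, which counts as a hit. The other new bond comes with N3-C2 measuring 2.25 Å. The forecast of 2.45 Å for N3-C2 turned out 0.20 Å too long. For scale, the product ring has C7-C5 measuring 1.55 Å at the product end of the path and N3-C2 measuring 1.48 Å. As for the shape of the profile, the path has a single stage.

Then the frontier orbitals of the two molecules. Partner A has the HOMO of partner A at -5.7 eV at B3LYP-D3(BJ)/def2-SVP and the LUMO of partner A at -1.2 eV at B3LYP-D3(BJ)/def2-SVP. Partner B has the HOMO of partner B at -7.0 eV at B3LYP-D3(BJ)/def2-SVP and the LUMO of partner B at 0.1 eV at B3LYP-D3(BJ)/def2-SVP. The gap from the HOMO of partner A to the LUMO of partner B at B3LYP-D3(BJ)/def2-SVP, 5.8 eV, and the gap from the HOMO of partner B to the LUMO of partner A at B3LYP-D3(BJ)/def2-SVP, 5.8 eV, are about the same.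

One more convention before the bonds: the bond orders are of Wiberg's kind, in the IAO basis and the charges are IAO charges, at B3LYP-D3(BJ)/def2-SVP.

Among the bonds already in place, the saddle point has C7-N4 with a bond order of 1.27 at the transition state, C5-C2 with a bond order of 1.54 and N4-N3 with a bond order of 2.27. How far has charge moved between the partners? Partner A has given up 0.09 e of charge at the transition state, and partner B has taken up 0.09 e of charge at the transition state.

How far have the new bonds come? On these two, the bond order of C7-C5 at the transition state, 0.34, and that of N3-C2, 0.32, are about the same. C7-C5 has made 35% of its change in bond order at the transition state, and N3-C2 has made 32% of its change in bond order. C7-C5 and N3-C2 are about equally far along at the transition state. On average the two forming bonds stand at 34% of their change in bond order at the transition state. Concerning the look of the transition state, the blind forecast that the transition state would be early holds: the transition state is early.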